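Start with the groups at the reacting atoms, straight off the drawing: `O=[C:3]=[CH:1]Cl.CC[C:4](C)=[C:2]=O>>CC[C@:4]1(C)[C:3](=O)[C@H:1](Cl)[C:2]1=O`. As drawn, from left to right, this step is a [2+2] cycloaddition of two ketenes to a cyclobutane-1,3-dione. The left-hand ketene, `O=[C:3]=[CH:1]Cl`, has a chlorine and a hydrogen on its terminal carbon C1; its central carbon C3 bears the oxygen and is double-bonded to C1. The right-hand ketene, `CC[C:4](C)=[C:2]=O`, has an ethyl group and a methyl group on its terminal carbon C4; its central carbon C2 bears the oxygen and is double-bonded to C4. So C1 is the one reacting carbon with a hydrogen on it, and C4 is the one with two carbon groups. Neither central carbon carries anything besides its oxygen and its terminal carbon. The drawing has no formal charges, and every atom on the left reappears on the right.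

Now the bonds. Two bonds form, each from the terminal carbon of one ketene to the central carbon of the other. C1-C2 forms between the chlorine-bearing carbon and the central carbon of the right-hand ketene. C3-C4 forms between the central carbon of the left-hand ketene and the carbon with the ethyl and methyl groups. C1-C3 drops to a single bond, and C4-C2 drops to a single bond. The two carbon-oxygen double bonds stay double as drawn, on C3 and on C2.

What is new in `CC[C@:4]1(C)[C:3](=O)[C@H:1](Cl)[C:2]1=O` is a four-membered all-carbon ring, with the ketone carbons C3 and C2 across the ring from each other. C1 now bears chlorine, hydrogen and two ring bonds; C4 bears ethyl, methyl and two ring bonds, and both are drawn as stereocentres.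

Counted from the separated molecules; in this class two molecules meet at the saddle point; all at B3LYP-D3(BJ)/def2-SVP in the gas phase, the geometries and harmonic frequencies too. Vibrations keep half a quantum each even at absolute zero: the zero-point energy; its change on the way to the saddle point goes into the barrier. In electronic energy 16.8 kcal/mol, with zero-point energy 17.5 kcal/mol: this reaction's correction comes to +0.7 kcal/mol. 99 reactions counted for the class: a median correction of +1.2 kcal/mol, four in five between +0.7 kcal/mol and +1.7 kcal/mol. Adding 1.2 kcal/mol to the electronic barrier of each of these reactions gave the one with zero-point energy to within 0.5 kcal/mol in at least four cases in five: the margin to keep. Here: 18.0 kcal/mol by the sum, 17.5 kcal/mol by the calculation: 0.5 kcal/mol apart, inside the margin.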